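`O=C(C(F)(F)F)/[CH:1]=[S+:8]/[O-:5].C[C:2]#[C:9]Br`

The ring of atoms in which the bonds change runs from C1 through S8 and O5 of the sulfine to C9 and C2 of the alkyne, in the reaction `O=C(C(F)(F)F)/[CH:1]=[S+:8]/[O-:5].C[C:2]#[C:9]Br>>C[C:2]1=[C:9](Br)[O:5][S:8][C@@H:1]1C(=O)C(F)(F)F`. The step drawn here, read from left to right, is a 1,3-dipolar cycloaddition of a sulfine (a thiocarbonyl oxide) to an alkyne. This sulfine has two forms, and this step starts from the one with the larger group on carbon across from the oxygen; its barrier and reaction energy count from that form alone.

In `O=C(C(F)(F)F)/[CH:1]=[S+:8]/[O-:5]`, C1 carries one hydrogen and a carbonyl group that ends in a trifluoromethyl group. C1 is drawn with a double bond to S8, which bears a formal positive charge, and O5 bears a formal negative charge. In `C[C:2]#[C:9]Br`, C2 carries a methyl group, C9 carries bromine, and a triple bond joins the two. Two bonds form: C1-C2 and O5-C9. C1-S8 drops to a single bond. C2-C9 is drawn as a double bond in the product `C[C:2]1=[C:9](Br)[O:5][S:8][C@@H:1]1C(=O)C(F)(F)F`, whose ring has five members: C1, C2, C9, O5 and S8.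

The saddle point and the minima on both sides were optimised at B3LYP-D3(BJ)/def2-SVP, and every other level here is a single point on those geometries. How high does the saddle point stand above the separated molecules? How far does that figure differ from level to level? What reaction energy belongs to the step at each level?

For what comes next, unless something else is named, barriers are counted from the separated molecules and given in electronic energy, in the gas phase, at B3LYP-D3(BJ)/def2-SVP. The first level to take differs from the geometry's own in its basis set alone. Going from B3LYP-D3(BJ)/def2-SVP to B3LYP-D3(BJ)/6-31G(d)//B3LYP-D3(BJ)/def2-SVP, in electronic energy in the gas phase, moves the barrier, counted from the separated molecules, by 0.7 kcal/mol: the two values count as about the same. The second level differs in both functional and basis set. Going from B3LYP-D3(BJ)/def2-SVP to ωB97M-V/def2-TZVP//B3LYP-D3(BJ)/def2-SVP, in electronic energy in the gas phase, raises the barrier, counted from the separated molecules, by 11.5 kcal/mol. As for the height of the saddle point itself, on the geometries optimised at B3LYP-D3(BJ)/def2-SVP, the saddle point's and those of the minima on both sides, the barrier in electronic energy above the separated molecules in the gas phase comes to 12.9 kcal/mol at B3LYP-D3(BJ)/def2-SVP, 12.2 kcal/mol at B3LYP-D3(BJ)/6-31G(d) and 24.4 kcal/mol at ωB97M-V/def2-TZVP.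

Now the reaction energies, in the same order of levels. The step carries a -64.6 kcal/mol reaction energy in electronic energy between the separate, relaxed molecules of the two sides at B3LYP-D3(BJ)/def2-SVP in the gas phase. Next comes a -63.7 kcal/mol reaction energy in electronic energy between the separate, relaxed molecules of the two sides at B3LYP-D3(BJ)/6-31G(d)//B3LYP-D3(BJ)/def2-SVP in the gas phase. The remaining value is a -55.1 kcal/mol reaction energy in electronic energy between the separate, relaxed molecules of the two sides at ωB97M-V/def2-TZVP//B3LYP-D3(BJ)/def2-SVP in the gas phase.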